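`CC(=O)O[C:6]1=[CH:8][C@H:2](C)[O:5]1>>CC(=O)O[C:6](/[CH:8]=[CH:2]/C)=[O:5]`

`CN(C)C(=O)[C:6]1=[CH:8][C@@H:2](C)[O:5]1>>CN(C)C(=O)[C:6](/[CH:8]=[CH:2]/C)=[O:5]`

The two reactions shown share their class: either one, taken from left to right as drawn, is a four-electron ring opening of a 2H-oxete.

The single change between the two structures is the group on C6: an acetoxy group in the acetoxy member, a dimethylcarbamoyl group in the dimethylcarbamoyl member. The acetoxy group is bound to C6 through its ether oxygen, the dimethylcarbamoyl group through its carbonyl carbon. Each left-hand side is a four-membered ring with one oxygen in it. That ring runs through O5, C6, C8 and C2, with a double bond between C6 and C8, and C2 carries a methyl group and a hydrogen. Each right-hand side is an open chain, which runs from the methyl group through C2 and C8 to C6. The O5-C2 bond breaks, and this is the one bond that is gone. O5-C6 rises to a double bond, and on the right-hand side O5 is a carbonyl oxygen on C6. C8-C2 rises to a double bond. C6-C8 drops to a single bond. On both sides the changed group sits directly on C6, an atom whose bonds change, and C6 is bonded to O5 and C8.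

One definition serves both members: right-hand side less left-hand side, taken between the reactant and the product, each at its lowest located minimum; neither the level nor the medium changes: each number is a reaction energy at B3LYP-D3(BJ)/def2-SVP in the gas phase; which member has the lower, that is the more negative, reaction energy is said only for differences above 1.0 kcal/mol; neither kind of energy has structures of its own: structures and harmonic frequencies are those of B3LYP-D3(BJ)/def2-SVP; the conditions behind a free energy are an ideal gas at 1 atm for each molecule, and 298.15 K.

In electronic energy the acetoxy member shows a reaction energy of -35.5 kcal/mol, the dimethylcarbamoyl member one of -27.5 kcal/mol, so that the acetoxy member lies 8.0 kcal/mol lower.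

The acetoxy member's reaction energy in free energy amounts to -37.4 kcal/mol, the dimethylcarbamoyl member's to -28.7 kcal/mol; the acetoxy member's reaction energy is the lower of the two, by 8.7 kcal/mol.

The difference, the dimethylcarbamoyl member's reaction energy less the acetoxy member's, is what a formal exchange would cost or give: the dimethylcarbamoyl member's reaction forwards together with the acetoxy member's backwards.

On going from electronic energy to free energy the reaction energy of the acetoxy member shifts by -1.9 kcal/mol, the one of the dimethylcarbamoyl member by -1.2 kcal/mol; that takes the difference from +8.0 kcal/mol to +8.7 kcal/mol: a change of 0.7 kcal/mol.

For this class the count runs over 368 pairs, which draw on 264 reactions: a pair's difference changes by a median of 0.4 kcal/mol, against 1.4 kcal/mol for a reaction energy alone, both as sizes; in eight pairs out of ten the change is 0.7 kcal/mol or less; a lower member can be named in electronic energy in 303 pairs: in free energy the same member is lower in 290, the other in none, and the call is too close in 13; this pair is part of that count.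

For a pair of the class that was not counted, the difference in electronic energy is kept as the estimate in free energy, with 0.7 kcal/mol either way covering eight cases out of ten; in 290 of the 303 ranked pairs the lower member stays the same; single reaction energies are shifted at least twice as much, 1.4 kcal/mol against 0.4 kcal/mol in the median; what is measured is the change of the kind of energy, not the error of the harmonic treatment.

This pair's own difference changes by 0.7 kcal/mol between the two settings, within the rule's 0.7 kcal/mol; the acetoxy member stays the lower member, in electronic energy and in free energy.

How often such an estimate holds was counted on some computed cases of the class; for further cases it may hold less often.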